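The forecaster in this case could see the drawn structures, the bonds that change, the level and the medium, and it could see no number of the calculation. The step in question is `C[Si](C)(C)O/[CH:1]=[CH:2]/[CH:3]=[CH2:9].FC[CH:8]=[O:4]>>C[Si](C)(C)O[C@@H:1]1[CH:2]=[CH:3][CH2:9][C@@H:8](CF)[O:4]1`. The step drawn here, read from left to right, is a hetero-Diels-Alder reaction of a diene with a heterodienophile. Partner A is `[CH2:9]=[CH:3]/[CH:2]=[CH:1]/O[Si](C)(C)C`, which bears C1, C2, C3 and C9, and partner B is `[O:4]=[CH:8]CF`, which bears O4 and C8.

The drawing fixes what must change. C9, the methylene end of partner A, forms a new bond to C8, the carbonyl carbon of partner B. C1, which carries the silyloxy group, forms a new bond to O4, the carbonyl oxygen. In the same step C3-C2 rises to a double bond. C9-C3 drops to a single bond, C2-C1 drops to a single bond and C8-O4 drops to a single bond. The product ring has six atoms: C1, C2, C3, C9, C8 and O4. The silyloxy group stays on C1 and the fluoromethyl group stays on C8. The path treated here is exo.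

The forecaster reasoned that the silyloxy oxygen would push density through the diene toward C9. It reasoned that the fluoromethyl group would make C8 more electrophilic by inductive pull. The forecaster expected C9 to attack C8 first, which would leave C9-C8 the shorter of the two new contacts at the transition state. The forecaster expected C1-O4 to lag considerably and to stay long. It judged the partners well matched and thought a carbonyl a good partner for such a diene, so it expected a barrier lower than that of a comparable all-carbon reaction. The forecaster concluded that the long lagging bond and this barrier should place the transition state early on the path.

How high the barrier stands is the opening question for the calculation. Here the level is ωB97M-V/def2-TZVP//B3LYP-D3(BJ)/def2-SVP in the gas phase, energies are told in electronic energy and a barrier is measured from the separated molecules, save where something else is named. The calculation arrives at a barrier that comes to 15.0 kcal/mol above the separated molecules, in electronic energy at ωB97M-V/def2-TZVP//B3LYP-D3(BJ)/def2-SVP in the gas phase. The blind forecast of 11.5 kcal/mol for the barrier in electronic energy above the separated molecules at ωB97M-V/def2-TZVP//B3LYP-D3(BJ)/def2-SVP in the gas phase lies 3.5 kcal/mol under the calculated value. The step as a whole carries a -35.4 kcal/mol reaction energy between the separate, relaxed molecules of the two sides, in electronic energy at ωB97M-V/def2-TZVP//B3LYP-D3(BJ)/def2-SVP in the gas phase. The frontier orbitals of the separated partners come next. The gap from the HOMO of partner B to the LUMO of partner A at B3LYP-D3(BJ)/def2-SVP, 7.0 eV, is larger than the gap from the HOMO of partner A to the LUMO of partner B at B3LYP-D3(BJ)/def2-SVP, 4.3 eV.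

The geometry of the saddle point is the following matter. The optimised structure has a C9-C8 distance of 1.99 Å at the transition state. The forecast of 2.05 Å for C9-C8 is 0.06 Å longer than the calculated value and counts as a hit. The contact between the carbonyl oxygen and the silyloxy-bearing carbon appears as a C1-O4 distance of 2.25 Å. The forecast of 2.55 Å for C1-O4 is 0.30 Å longer than the calculated value. The end of the path gives a C9-C8 distance of 1.52 Å at the product end of the path and a C1-O4 distance of 1.41 Å.

As for the form of the path, the path runs in one stage, and the saddle point carries a single imaginary frequency of 464i cm-1. Within that mode, of the stretching of the two forming bonds in the imaginary mode, C9-C8 makes up 88%. Charges are IAO charges and bond orders are Wiberg bond orders in the IAO basis, at B3LYP-D3(BJ)/def2-SVP. In these terms the saddle point has C9-C8 with a bond order of 0.49 at the transition state and C1-O4 with a bond order of 0.21. Along the old diene chain the structure shows C3-C2 with a bond order of 1.43, C9-C3 with a bond order of 1.39 and C2-C1 with a bond order of 1.41. The carbonyl group has C8-O4 with a bond order of 1.43. Charge has moved between the partners: partner A has given up 0.31 e of charge at the transition state, and partner B has taken up 0.31 e of charge at the transition state. How far the new bonds have come is the remaining question. C9-C8 has covered 48% of the way to its product bond order at the transition state, and C1-O4 has covered 21% of the way to its product bond order. On average the two forming bonds stand at 35% of their change in bond order, and the structure has a synchronicity of 0.61 at the transition state. Along the path C1-O4 lags behind C9-C8. The blind forecast that the transition state would be early holds: this is an early transition state.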